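The forecaster thought at once of a four-centre exchange, and it expected a very high barrier. The two reactants are `[H]/N=[C:6](/C)[NH2:3]` and `C=[C:4](C)[C:1](C)=O`, and the products are `C[C:1](=O)[NH2:3]` and `[H]/N=[C:6](/C)[C:4](=C)C`. Read off the drawn structures, the change is simple to state. C1 is the carbonyl carbon of the ketone and carries a methyl group and an oxygen. C4 is the alkene carbon next to it and carries a methyl group and a terminal methylene. C6 is the carbon that bears the imine nitrogen, a methyl group and the amino nitrogen N3. Between the two sides C4-C6 forms and C1-N3 forms, while C1-C4 breaks and C6-N3 breaks. The four reacting atoms make a ring of four atoms at the transition state.

The forecaster reasoned that two strong single bonds would have to be given up inside so small a ring. One of them should be a bond between two carbons, which the forecaster judged especially costly. It reasoned that no favourable orbital arrangement, no catalyst and no proton relay would be at hand to help. The barrier was therefore expected to stand well above that of an ordinary addition or elimination.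

Some features were expected to soften the cost. The forecaster argued that the lone pair on N3 could attack C1, so that the new bond to nitrogen should be close to its final length at the saddle point. It pictured something like a tetrahedral arrangement at C1. Both C1 and C6 were thought to be able to pass electron density on to their oxygen or imine nitrogen. The forecaster assumed that C4 could bridge between C1 and C6 through its pi system. The transfer of C4 was expected to be the expensive part, so the new carbon-carbon contact should be much the longer of the two forming bonds. Attraction between the two partners was expected to take a small amount off the barrier.

On the position of the saddle point, the forecaster reasoned that the two sides should differ little in energy. It judged that what the amide would gain in stabilisation the amidine would give up, and that the conjugation of the enone would be exchanged for a like conjugation in the unsaturated imine. With so little bias and an exchange of a symmetric kind, a central transition state was expected.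

The energies are electronic energies at B3LYP-D3/TZVP in the gas phase, each side as the set optimised it, each molecule on its own: the energies and the saddle point come from the RGD1 data set, which assigned the saddle point to this reaction with a trained classifier and reports no path followed from it at a DFT level. Ours are the bond orders (Wiberg, IAO basis) and the IAO charges, at B3LYP-D3(BJ)/def2-SVP on the set's geometries.

The geometry of the four-membered ring comes before the energies. For the new carbon-carbon bond the optimised saddle point has C4-C6 at 1.94 Å at the transition state, with a C4-C6 bond order of 0.49. On this distance: the forecast of 1.95 Å for C4-C6 came out 0.01 Å too long, which counts as a hit. The new bond to nitrogen appears as C1-N3 at 1.57 Å, and it carries a C1-N3 bond order of 0.76. The forecast of 1.55 Å for C1-N3 came out 0.02 Å too short, which counts as a hit. The two breaking bonds complete the ring, with C1-C4 at 2.11 Å and C6-N3 at 1.58 Å. Their bond orders can be set side by side: the bond order of C1-C4 at the transition state, 0.33, is smaller than that of C6-N3, 0.76.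

How far has each bond come in the picture at the saddle point? For the forming pair, C4-C6 stands at 50% of its change in bond order at the transition state, and C1-N3 stands at 63% of its change in bond order. For the breaking pair, C1-C4 stands at 65% of its change in bond order, and C6-N3 stands at 34% of its change in bond order. Around nitrogen, C1-N3 is further along than C6-N3 at the transition state. Over the whole ring, on average the four forming and breaking bonds stand at 53% of their change in bond order at the transition state. As to where the saddle point lies between the two sides, the blind forecast that the transition state would be central holds: this is a central transition state.

The energies remain. The two sides are separated by a -6.9 kcal/mol reaction energy. At this level the products lie further below the reactants than the forecaster had expected. The back reaction faces a reverse barrier above the separate products that comes to 84.8 kcal/mol. In the forward direction the calculation finds a 77.9 kcal/mol barrier above the separate reactants. Concerning that height, the blind forecast of 80.0 kcal/mol for the barrier came out 2.1 kcal/mol too high.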